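`c1c[cH:2][c:10](C2CC2)[cH:9][c:4]1[O:7][CH2:3][CH:5]=[CH2:1]>>C1=C[CH:2]=[C:10](C2CC2)[C@@H:9]([CH2:1][CH:5]=[CH2:3])[C:4]1=[O:7]`

`Fc1ccccc1-[c:2]1ccc[c:4]([O:7][CH2:3][CH:5]=[CH2:1])[cH:9]1>>Fc1ccccc1[C:2]1=CC=C[C:4](=[O:7])[C@H:9]1[CH2:1][CH:5]=[CH2:3]`

The two reactions shown share their class: either one, taken from left to right as drawn, is a Claisen-type [3,3]-sigmatropic rearrangement of an allyl vinyl or allyl aryl ether, sulfide or amine.

The one change: a cyclopropyl group in the cyclopropyl member, a 2-fluorophenyl group in the 2-fluorophenyl member, on the same position of the benzene ring. Careful with the labels: that ring atom is C10 in the cyclopropyl member and C2 in the 2-fluorophenyl member.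

The left-hand side of each reaction is the allyl aryl ether, with O7 on ring atom C4 and the chain running through C3 and C5 to the terminal methylene C1. The right-hand side of each is a six-membered ring ketone, with C4 as the carbonyl carbon and an allyl chain on C9.

New on the right: C9-C1, the one bond that forms. Gone: O7-C3, the one bond that breaks. C4-O7 rises to a double bond. C3-C5 rises to a double bond and C5-C1 drops to a single bond, leaving C3 as the free methylene end of the chain. C9-C4 drops to a single bond. In the cyclopropyl member, C10-C9 drops to a single bond and C2-C10 rises to a double bond. In the 2-fluorophenyl member, C2-C9 drops to a single bond.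

The changed group sits next to C9 on both sides: its ring atom is bonded to C9, the ring end of the new bond. On the right, that ring atom stands beside the carbon carrying the allyl chain.

Reactants and products keep the structures optimised at B3LYP-D3(BJ)/def2-SVP, at whichever level their energy is computed; the reaction energies compared are electronic ones, for the gas phase; both reaction energies are defined alike: the difference between the reactant and the product, each at its lowest located minimum, with the left-hand side subtracted; a difference of 1.0 kcal/mol or less is too close to call; above that, the lower reaction energy is the more negative or less positive one.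

At M06-2X/def2-TZVP the cyclopropyl member shows a reaction energy of 12.7 kcal/mol, the 2-fluorophenyl member one of 11.7 kcal/mol: a difference of 1.0 kcal/mol, too close to call.

The cyclopropyl member has a reaction energy of 9.6 kcal/mol at ωB97M-V/def2-TZVP, the 2-fluorophenyl member one of 8.2 kcal/mol; the difference comes to 1.4 kcal/mol, and the lower value belongs to the 2-fluorophenyl member.

The 2-fluorophenyl member's reaction energy less the cyclopropyl member's equals the energy of an exchange on paper, in which the 2-fluorophenyl member's reaction runs forwards and the cyclopropyl member's backwards.

From M06-2X/def2-TZVP to ωB97M-V/def2-TZVP, -3.1 kcal/mol is the shift of the cyclopropyl member's reaction energy and -3.5 kcal/mol that of the 2-fluorophenyl member's; the difference was -1.0 kcal/mol and becomes -1.4 kcal/mol: a change of 0.4 kcal/mol.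

For 1,459 counted pairs from 1,490 reactions of the class, this change of level shifts a reaction energy by 2.6 kcal/mol and the difference within a pair by 0.3 kcal/mol, median sizes; in eight pairs out of ten the difference changes by at most 0.5 kcal/mol; for the 1,037 pairs that can be ranked at M06-2X/def2-TZVP, the ranking at ωB97M-V/def2-TZVP is the same in 982, reversed in none and too close to call in 55; this pair is one of the pairs counted for the class.

For one more pair from the class, the difference at M06-2X/def2-TZVP serves as the estimate at ωB97M-V/def2-TZVP, to within 0.5 kcal/mol eight times out of ten; in 982 of the 1,037 ranked pairs the lower member stays the same; single reaction energies are shifted at least twice as much, 2.6 kcal/mol against 0.3 kcal/mol in the median; whether either level is right in itself, these counts do not say.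

Carried over unchanged, this pair's difference would be off by 0.4 kcal/mol, within the 0.5 kcal/mol allowed; no ranking can be given at M06-2X/def2-TZVP; at ωB97M-V/def2-TZVP the 2-fluorophenyl member is the lower.

How often such an estimate holds was counted on some computed cases of the class; for further cases it may hold less often.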